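`CC(=O)[C:4]#[N+:3][O-:1].C[C:9]#[C:7]c1ccccn1`

Which bonds have to be made and which broken, with C4-C9 and O1-C7 as your candidates? Read the step as drawn: `CC(=O)[C:4]#[N+:3][O-:1].C[C:9]#[C:7]c1ccccn1>>CC(=O)[c:4]1[n:3][o:1][c:7](-c2ccccn2)[c:9]1C`. The step drawn here, read from left to right, is a 1,3-dipolar cycloaddition of a nitrile oxide to an alkyne.

Start on the left with `CC(=O)[C:4]#[N+:3][O-:1]`. What do you see at its reacting end? A chain of three atoms, C4, N3 and O1: C4 is triple-bonded to N3, N3 bears the formal positive charge, and O1, singly bonded to N3, bears the formal negative charge. C4 carries an acetyl group, a carbonyl carbon with a methyl group on it. Now the partner, `C[C:9]#[C:7]c1ccccn1`. Its triple bond runs between C9 and C7. C9 carries a methyl group, and C7 carries a pyridine ring, a six-membered ring joined through the carbon next to its ring nitrogen. On the right stands one molecule, `CC(=O)[c:4]1[n:3][o:1][c:7](-c2ccccn2)[c:9]1C`, an isoxazole. Which pairs of atoms are newly joined? C4 with C9, and O1 with C7, and these two new bonds close a five-membered ring that runs C4, N3, O1, C7, C9. Which bonds are gone? None outright: no two atoms bonded on the left stand apart on the right. C4-N3 and C9-C7 are triple bonds on the left and ring bonds on the right. Neither N3 nor O1 carries a formal charge in the product. The pyridine ring stands beside O1, the acetyl group beside N3.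

The geometries come from B3LYP-D3(BJ)/def2-SVP and stay the same at both levels; electronic energies in the gas phase are used throughout; by reaction energy is meant the difference between the separate, relaxed molecules of the two sides. The reaction energy of this step is -84.3 kcal/mol at M06-2X/def2-TZVP, -88.7 kcal/mol at ωB97M-V/def2-TZVP, a shift of -4.4 kcal/mol. Among the 231 steps counted for this class, shifts run from -5.4 kcal/mol to -3.9 kcal/mol in eight cases of ten, with a median of -4.8 kcal/mol; this step, one of those counted, lies inside that span. For a further step in this class, take 4.8 kcal/mol off the value at M06-2X/def2-TZVP, and the result estimates that step's reaction energy at ωB97M-V/def2-TZVP, usually to within 0.9 kcal/mol, as far as that span reaches from the median; it is the shift's spread that the margin measures: how near either level comes to the true value is another matter. For this step the rule yields -84.3 kcal/mol less 4.8 kcal/mol, that is -89.1 kcal/mol; the value computed at ωB97M-V/def2-TZVP is -88.7 kcal/mol; the two values lie 0.4 kcal/mol apart, inside the margin.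

How often such an estimate holds was counted on some computed cases of the class; for further cases it may hold less often.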